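The question is what "the barrier" means for the step `O=C[C:1]([CH:8]=[CH2:2])=[CH2:6].C[C:4](c1ccccc1)=[S:7]>>C[C@:4]1(c2ccccc2)[CH2:6][C:1](C=O)=[CH:8][CH2:2][S:7]1`, given that one saddle point can be quoted as several different numbers, all of them correct.

Two bonds have to be made: C6-C4 and C2-S7. Nothing has to be broken outright, yet the drawn bonds around the new ring change. C4-S7 drops to a single bond. C6-C1 drops to a single bond, C8-C2 drops to a single bond, and C1-C8 rises to a double bond. Read around the product, the ring runs C4, C6, C1, C8, C2, S7, which makes six atoms; the aldehyde group stays on C1, and the methyl and phenyl groups stay on C4. As drawn, from left to right, this step is a hetero-Diels-Alder reaction of a diene with a thiocarbonyl compound. The saddle point between the two ends is an endo one, with phenyl as the reference group, and the reacting atoms form a ring of six there.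

Two things are open. From which starting point is the climb counted: the separated molecules, or the complex of the two partners? And how far does the value move when the same geometries are taken to other levels of theory?

A reference comes before any number: the level is ωB97M-V/def2-TZVP//B3LYP-D3(BJ)/def2-SVP in the gas phase, the energies are given in electronic energy and a barrier is counted from the separated molecules, unless something else is named. On that footing the calculation gives a barrier of 10.3 kcal/mol at ωB97M-V/def2-TZVP//B3LYP-D3(BJ)/def2-SVP in the gas phase, in electronic energy, above the separated molecules.

That count starts from two partners apart from each other. A second start lies on the path of the step itself, and it yields a barrier of 14.6 kcal/mol at ωB97M-V/def2-TZVP//B3LYP-D3(BJ)/def2-SVP in the gas phase, in electronic energy, above the complex of the two partners. How far apart do the two zeros lie? Counted from the complex of the two partners the barrier in electronic energy at B3LYP-D3(BJ)/def2-SVP in the gas phase is 6.2 kcal/mol higher than counted from the separated molecules. Keep basis-set superposition in mind: with a double-zeta basis, partners that sit close use each other's basis functions, so the complex and the saddle point both come out a few kcal/mol too low relative to the separated molecules.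

Now the second question. The saddle point and the minima on both sides stay as they are, and the energy evaluated on them is what changes.

Set side by side, the barrier in electronic energy above the separated molecules in the gas phase, always with the saddle point and the minima on both sides as optimised at B3LYP-D3(BJ)/def2-SVP, comes to 3.9 kcal/mol at B3LYP-D3(BJ)/def2-SVP, 19.2 kcal/mol at B3LYP/6-31G(d), 4.5 kcal/mol at B3LYP-D3(BJ)/6-31G(d), 12.7 kcal/mol at ωB97X-D/def2-TZVP and 10.3 kcal/mol at ωB97M-V/def2-TZVP. How does each value stand against the level of the geometries? Taking the levels in turn, set against B3LYP-D3(BJ)/def2-SVP, B3LYP/6-31G(d)//B3LYP-D3(BJ)/def2-SVP raises the barrier, counted from the separated molecules, by 15.3 kcal/mol; both barriers are in electronic energy in the gas phase. In the second comparison, set against B3LYP-D3(BJ)/def2-SVP, B3LYP-D3(BJ)/6-31G(d)//B3LYP-D3(BJ)/def2-SVP moves the barrier, counted from the separated molecules, by 0.6 kcal/mol: the two values count as about the same; both barriers are in electronic energy in the gas phase. In the third, set against B3LYP-D3(BJ)/def2-SVP, ωB97X-D/def2-TZVP//B3LYP-D3(BJ)/def2-SVP raises the barrier, counted from the separated molecules, by 8.8 kcal/mol; both barriers are in electronic energy in the gas phase.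

What remains is where the step leads: to the ring of the product, `C[C@]1(c2ccccc2)CC(C=O)=CCS1`. The path shows a reaction energy of -33.6 kcal/mol at B3LYP-D3(BJ)/def2-SVP in the gas phase, in electronic energy, between the minima at the two ends of the path. The step has a reaction energy of -39.3 kcal/mol at ωB97M-V/def2-TZVP//B3LYP-D3(BJ)/def2-SVP in the gas phase, in electronic energy, between the minima at the two ends of the path.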